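What sits at the reacting atoms can be read straight off the drawing: `c1cc([C:7]([CH:4]=[C:9]=[O:3])=[O:1])ccn1.C[C:8]#[CH:5]>>C[c:8]1[c:9](=[O:3])[cH:4][c:7](-c2ccncc2)[o:1][cH:5]1`. The step drawn here, read from left to right, is a [4+2] cycloaddition of an alpha-oxoketene with an alkyne to a 4H-pyran-4-one.

On the left stands `[O:3]=[C:9]=[CH:4][C:7](=[O:1])c1ccncc1`. A pyridine ring is attached, through the carbon opposite its nitrogen, to C7, and C7 is a ketone carbon carrying O1. The pyridine ring therefore sits directly on a reacting atom, while its nitrogen is part of no bond that changes. C7 is also joined to C4, a carbon that carries one hydrogen. C4 is double-bonded to C9, the ketene carbon, and C9 carries O3. C9 bears no other group. Along this chain, O1, C7, C4 and C9 are the atoms that end up in the new ring, and O3 stays outside it.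

The other partner, `[CH:5]#[C:8]C`, is an alkyne. Its triple bond runs between C8 and C5. C8 carries the methyl group. C5 carries a hydrogen and is the open end of the alkyne.

Now the bonds. O1-C5 forms: the ketone oxygen of the ketene partner joins the hydrogen-bearing end of the alkyne. C9-C8 forms: the ketene carbon joins the methyl-bearing end. These are the two new bonds, and no bond breaks. O1-C7 drops to a single bond. C4-C9 drops to a single bond. C7-C4 rises to a double bond. C5-C8 drops to a double bond. O3 is drawn double-bonded to C9 on both sides of the arrow.

On the right stands `C[c:8]1[cH:5][o:1][c:7](-c2ccncc2)[cH:4][c:9]1=[O:3]`, with a six-membered ring that holds one oxygen. Going round this ring, the atoms run O1, C5, C8, C9, C4, C7 and back to O1. C5 keeps its hydrogen and sits between O1 and C8. C8 keeps its methyl group and now stands next to C9, the ring's ketone carbon. C4 keeps its hydrogen and sits between C9 and C7. C7 keeps the pyridine ring and is bonded to O1, which makes the pyridine ring a substituent on the carbon next to the ring oxygen.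

Energies are electronic, at B3LYP-D3(BJ)/def2-SVP in the gas phase, counted from the complex of the two partners; how far a bond has come means the share made of its change in Wiberg bond order between the path's two ends. 20.9 kcal/mol is the barrier, -58.2 kcal/mol the reaction energy. At the saddle point O1-C5 measures 2.19 Å (bond order 0.19) and C9-C8 measures 2.09 Å (bond order 0.33). At the saddle point the two forming bonds have come 24% of their way on the mean; its class, 286 steps computed alike, has a median of 24%, with eight of ten from 15% to 27%: this step lies inside that span. Up to a reaction energy of -58.4 kcal/mol, their median, these steps make up the more downhill half, with saddle points at a median of 23%; the other half at 25%: in this class the bonds have come less far at the saddle points of the more downhill steps; this step is of the less downhill half. Three classes, computed alike and ordered by their median reaction energies, each with that median and, behind it, the median of how far the bonds have come at its saddle points: this step's class, 286 steps: -58.4 kcal/mol, 24%; a rearrangement of an isocyanide to a nitrile, 195 steps: -19.3 kcal/mol, 61%; a Diels-Alder reaction of an azine with an alkene, 221 steps: -6.9 kcal/mol, 42%. Over the steps of this step's class the bond in O1-C5's place is the further along at the saddle point in 0 of every 100, the one in C9-C8's place in 66; in 34 the two are level or no call can be made; in this step C9-C8 is the further along. A next step of this step's class has 9 points to allow for around the class's median: eight of ten or more of its steps keep within that; less far the more downhill that next step is. At the more reliable ωB97M-V/def2-TZVP the median reaction energy for the Diels-Alder reaction of an azine with an alkene would be about -13 kcal/mol in place of -6.9 kcal/mol.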